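`FC(F)(F)[CH2:9]/[C:7](c1ccccc1)=[CH:5]\[CH:6]=[CH:4]/[CH:1]=[CH2:8]`

The trifluoromethyl group sits on C9 and a phenyl ring sits on the neighbouring C7 in the reaction as drawn: `FC(F)(F)[CH2:9]/[C:7](c1ccccc1)=[CH:5]\[CH:6]=[CH:4]/[CH:1]=[CH2:8]>>FC(F)(F)\[CH:9]=[C:7](c1ccccc1)/[CH:5]=[CH:6]\[CH:4]=[CH:1]/[CH3:8]`.

The step drawn here, read from left to right, is a [1,7]-sigmatropic hydrogen shift.

What is the reactant? It is an open-chain triene with a run of seven carbons from C9 to C8. The three double bonds join C7 to C5, C6 to C4 and C1 to C8, with single bonds between them. C9 stands outside this conjugated stretch as a saturated carbon. It bears two hydrogens, H9 among them, along with the trifluoromethyl group, and it is joined to C7 by a single bond.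

What sits along the rest of the chain? C5, C6, C4 and C1 each bear one hydrogen and no other group. C8 is the methylene end of the chain, with two hydrogens.

Which bonds change? H9 crosses from one end of the seven-carbon run to the other: H9-C9 breaks and H9-C8 forms. These are the only two bonds that break or form. The other six bonds change order along the chain. C9-C7 rises to a double bond, C5-C6 rises to a double bond, and C4-C1 rises to a double bond. C7-C5 drops to a single bond, C6-C4 drops to a single bond, and C1-C8 drops to a single bond.

What is new in the product? C8 is now the carbon of a methyl group, and H9 is one of its three hydrogens. C9 now bears one hydrogen and the trifluoromethyl group, and it is a carbon of a double bond to C7, which still carries the phenyl ring.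

Both barriers are electronic energies in the gas phase, counted from the reactant at its lowest located minimum, on geometries from B3LYP-D3(BJ)/def2-SVP. -3.2 kcal/mol: by so much this step's barrier moves from B3LYP/def2-SVP, 29.2 kcal/mol, to B3LYP-D3(BJ)/def2-SVP, 26.0 kcal/mol. Of its class 151 steps are computed alike: for them that move has a median of -2.3 kcal/mol, and eight of ten lie between -5.0 kcal/mol and -0.9 kcal/mol: this step lies inside that span. A next step of this class computed alike: its barrier at B3LYP/def2-SVP plus the class's median, give or take 2.7 kcal/mol, is what to expect at B3LYP-D3(BJ)/def2-SVP: it held in eight of ten or more of these steps. For this step too the sum came within the allowance: 26.9 kcal/mol, 0.9 kcal/mol from its barrier at B3LYP-D3(BJ)/def2-SVP. B3LYP-D3(BJ)/def2-SVP puts this step's barrier too low: on the same geometries ωB97M-V/def2-TZVP gives 33.2 kcal/mol.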